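`CC[C:9]#[N+:5][O-:3].CC[C:1]#[C:6]C>>CC[c:9]1[n:5][o:3][c:1](CC)[c:6]1C`

`CC[C:9]#[N+:5][O-:3].C[C:6]#[C:1]Br>>CC[c:9]1[n:5][o:3][c:1](Br)[c:6]1C`

Each of the two reactions drawn here, read from left to right, is a 1,3-dipolar cycloaddition of a nitrile oxide to an alkyne.

A single group separates the two structures: on C1 of the alkyne, the ethyl member carries an ethyl group and the bromo member carries a bromine atom. Everything else in the reactants is common to both. The nitrile oxide is one and the same molecule in the two members: an ethyl group stands on C9, C9 is triply bonded to N5, and N5 is bonded to O3, with a formal positive charge on N5 and a formal negative charge on O3. In each alkyne the triple bond lies between C1 and C6, and C6 bears a methyl group. Two bonds form in each reaction: C9-C6, between the carbon of the nitrile oxide and the methyl-bearing alkyne carbon, and O3-C1, between the oxygen and the alkyne carbon that carries the varied group. The changed group thus sits on an atom that gains a bond. No bond breaks as drawn. Each product is an isoxazole, a five-membered ring of O3, N5, C9, C6 and C1, and C9, C6 and C1 keep the groups they bore in the reactants.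

Electronic energy and the level B3LYP-D3(BJ)/def2-SVP apply to every barrier here; for either member a barrier is the height above the separated molecules; two barriers that lie 1.0 kcal/mol or less apart count as too close to call; one set of geometries, from the gas phase, serves both media. The barriers in the gas phase are 12.9 kcal/mol for the ethyl member and 14.3 kcal/mol for the bromo member; between the two lies a gap of 1.4 kcal/mol, the ethyl member being the lower. The ethyl member comes to a barrier of 14.0 kcal/mol in a conductor-like polarizable continuum model of toluene, the bromo member to one of 14.9 kcal/mol, a gap of 0.9 kcal/mol: too close to call. With the change of medium the ethyl member's barrier moves by +1.1 kcal/mol and the bromo member's by +0.6 kcal/mol; the gap between the two, counted as the bromo member's barrier less the ethyl member's, changes from +1.4 kcal/mol to +0.9 kcal/mol, by 0.5 kcal/mol. Over 244 counted pairs, made of 171 reactions of this class, a barrier's move has a median size of 1.1 kcal/mol, a gap's move one of 0.2 kcal/mol, and eight of ten gaps move by no more than 0.5 kcal/mol; the order that is called in the gas phase, in 130 pairs, stands in the conductor-like model of toluene in 116, is turned round in none and is too close to call in 14; the class's count takes in this pair too. For a further pair of this class, take the gap in the gas phase as the estimate of the gap in the conductor-like model of toluene, usually to within 0.5 kcal/mol; a single barrier is another matter: its median move, 1.1 kcal/mol, is at least twice the gap's, 0.2 kcal/mol; these numbers leave aside how near the continuum model comes to the truth. This pair's own move of the gap, 0.5 kcal/mol, lies within the 0.5 kcal/mol that covers eight cases of ten; the pair's order, called in the gas phase, comes too close to call in the conductor-like model of toluene.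

How often such an estimate holds was counted on some computed cases of the class; for further cases it may hold less often.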